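About `C(O[C@@](C=C)(CCC=C(C)C)C)[C:3]#[CH:7].C1CCC(CC1)[N:9]=[N+:1]=[N-:8]>>[C@@](C=C)(C)(CCC=C(C)C)OC[c:3]1[cH:7][n:9](C2CCCCC2)[n:1][n:8]1` the forecaster thought first that the alkyne would be unactivated, with only a weak inductive pull from the propargylic oxygen. The drawing shows a cycloaddition of an azide to a terminal alkyne that gives the 1,4-triazole. The forecaster had the drawings, the bonds that change, the method and what was asked, and no number.

What can be read off the drawing before anything is assumed? C7 is the terminal alkyne carbon, and C3 is the internal one, bearing the methylene of the ether. N9 carries the cyclohexyl ring, and N8 is the end nitrogen of the azide. C7-N9 and C3-N8 form. Neither the tertiary ether centre nor the two alkene groups carries a changing bond.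

What would the barrier have to pay for? The forecaster expected no strong donor-acceptor pairing between the partners. It reasoned that the main cost would be distortion. The azide would have to bend from linearity, and the alkyne would have to bend at both carbons. Stabilising orbital interaction was expected to come late. The lost association of the two partners should add to the cost as well. The forecaster inferred a figure for the barrier from these costs.

And the two new bonds at the saddle point? The forecaster pictured them forming nearly synchronously, with mild asymmetry. It reasoned that the terminal carbon C7 could approach N9 closely despite the cyclohexyl group there. The forecaster argued that the substituent on C3 would leave C3-N8 slightly longer than C7-N9. The forecaster judged the polarisation of the alkyne too weak to change this much.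

Which calculation stands behind the numbers, and what is an energy counted from? A neural network potential named OrbMol v2 provided both geometries and energies. The potential approximates ωB97M-V/def2-TZVPD. Energies and geometries both carry a correction from a small network trained on similar steps at the potential's target DFT level. Here counting starts at the complex of the two partners, with gas-phase electronic energy.

What is the barrier? The calculation arrives at a 24.8 kcal/mol barrier. The blind guess of 22.0 kcal/mol for the barrier ended up 2.8 kcal/mol too low. A single arrangement and conformer of the partners was followed, and a lower one may exist.

What separates the two sides of the step? The answer is a -69.8 kcal/mol reaction energy, between the minima at either end.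

How far have the bonds changed at the transition state? Here GFN2-xTB yielded charges and Wiberg bond orders. The two new bonds stand at a C7-N9 bond order of 0.26 at the saddle point and a C3-N8 bond order of 0.28. The alkyne carbons and the azide chain come next, with a C7-C3 bond order of 2.58, an N9-N1 bond order of 1.47 and an N1-N8 bond order of 2.06.

What do the two new bonds measure in the finished ring? The optimised structure has C7-N9 measuring 1.35 Å at the product end of the path and C3-N8 measuring 1.36 Å at the product end of the path.

Now the saddle point itself, bond by bond. The computed geometry has a C7-N9 length of 2.14 Å at the saddle point. The guess of 2.12 Å for C7-N9 was 0.02 Å too short. The other new bond remains to be checked, and the same geometry has a C3-N8 separation of 2.13 Å at the saddle point. The guess of 2.17 Å for C3-N8 came out 0.04 Å too long.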